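Two bonds have to be made in `[CH:9]#[N+:5][CH2-:8].COc1cccc(C[C:1]#[CH:7])c1>>COc1cccc(C[C:1]2=[CH:7][CH2:8][N:5]=[CH:9]2)c1`, C9-C1 and C8-C7, and none has to be broken: every pair of atoms bonded on the left stays bonded on the right. The drawn product carries a five-membered ring of the atoms C1, C7, C8, N5 and C9, and within that ring C1-C7, triple in the alkyne, stands as a double bond, as does N5-C9, also triple on the left.

As drawn, from left to right, this step is a 1,3-dipolar cycloaddition of a nitrile ylide to an alkyne.

The saddle point of this step and the minima on both sides were optimised at B3LYP-D3(BJ)/def2-SVP, and every other level named below is a single point on those geometries. How high is the barrier at the level of the optimisation? What number does each single point assign to the same saddle point, and what reaction energy comes with it?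

The setting, unless another is named: electronic energy, B3LYP-D3(BJ)/def2-SVP, the gas phase, with a barrier measured from the separated molecules. The reference value for the step is a barrier that comes to 5.7 kcal/mol in electronic energy above the separated molecules at B3LYP-D3(BJ)/def2-SVP in the gas phase. The first single point returns a barrier that comes to 10.7 kcal/mol in electronic energy above the separated molecules at B3LYP/6-31G(d)//B3LYP-D3(BJ)/def2-SVP in the gas phase. A second, in the same basis set, returns a barrier that comes to 4.1 kcal/mol in electronic energy above the separated molecules at B3LYP-D3(BJ)/6-31G(d)//B3LYP-D3(BJ)/def2-SVP in the gas phase. A third single point, again in that basis set, has a barrier that comes to 6.1 kcal/mol in electronic energy above the separated molecules at M06-2X/6-31G(d)//B3LYP-D3(BJ)/def2-SVP in the gas phase. The fourth has a barrier that comes to 7.1 kcal/mol in electronic energy above the separated molecules at M06-2X/6-311+G(d,p)//B3LYP-D3(BJ)/def2-SVP in the gas phase. The fifth and last has a barrier that comes to 5.7 kcal/mol in electronic energy above the separated molecules at PBE0-D3(BJ)/def2-TZVP//B3LYP-D3(BJ)/def2-SVP in the gas phase.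

Now the reaction energies, taken between the minima of the two sides. The reference value here is a reaction energy that comes to -92.9 kcal/mol in electronic energy between the separate, relaxed molecules of the two sides at B3LYP-D3(BJ)/def2-SVP in the gas phase. The first two single points return a reaction energy that comes to -91.1 kcal/mol in electronic energy between the separate, relaxed molecules of the two sides at B3LYP/6-31G(d)//B3LYP-D3(BJ)/def2-SVP in the gas phase and a reaction energy that comes to -97.1 kcal/mol in electronic energy between the separate, relaxed molecules of the two sides at B3LYP-D3(BJ)/6-31G(d)//B3LYP-D3(BJ)/def2-SVP in the gas phase. The third and fourth return a reaction energy that comes to -99.2 kcal/mol in electronic energy between the separate, relaxed molecules of the two sides at M06-2X/6-31G(d)//B3LYP-D3(BJ)/def2-SVP in the gas phase and a reaction energy that comes to -93.2 kcal/mol in electronic energy between the separate, relaxed molecules of the two sides at M06-2X/6-311+G(d,p)//B3LYP-D3(BJ)/def2-SVP in the gas phase. The fifth returns a reaction energy that comes to -99.6 kcal/mol in electronic energy between the separate, relaxed molecules of the two sides at PBE0-D3(BJ)/def2-TZVP//B3LYP-D3(BJ)/def2-SVP in the gas phase.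

How far does each single point lie from the barrier at the level of the optimisation? For the first single point, with B3LYP-D3(BJ)/def2-SVP as the reference, B3LYP/6-31G(d)//B3LYP-D3(BJ)/def2-SVP gives a barrier, counted from the separated molecules, that is 5.0 kcal/mol higher, in electronic energy in the gas phase. For the second, with B3LYP-D3(BJ)/def2-SVP as the reference, B3LYP-D3(BJ)/6-31G(d)//B3LYP-D3(BJ)/def2-SVP gives a barrier, counted from the separated molecules, that is 1.6 kcal/mol lower, in electronic energy in the gas phase. For the third, with B3LYP-D3(BJ)/def2-SVP as the reference, M06-2X/6-31G(d)//B3LYP-D3(BJ)/def2-SVP moves the barrier, counted from the separated molecules, by no more than 0.4 kcal/mol, in electronic energy in the gas phase: the two values count as about the same. For the fourth, with B3LYP-D3(BJ)/def2-SVP as the reference, M06-2X/6-311+G(d,p)//B3LYP-D3(BJ)/def2-SVP gives a barrier, counted from the separated molecules, that is 1.4 kcal/mol higher, in electronic energy in the gas phase. For the fifth, from B3LYP-D3(BJ)/def2-SVP to PBE0-D3(BJ)/def2-TZVP//B3LYP-D3(BJ)/def2-SVP the barrier, counted from the separated molecules, moves by 0.0 kcal/mol: the two values count as about the same; both barriers are in electronic energy in the gas phase.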